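Notes to self on this fragmentation. The starting material is `C[C:9](C)([CH:2]=O)[C@@H:8](O)[CH:7]=O`. C9 is a quaternary carbon: it carries two methyl groups, the aldehyde carbon C2 and the carbinol carbon C8. C8 in turn holds a hydroxyl group, one hydrogen and the second aldehyde carbon, C7. The two formyl groups therefore sit on neighbouring carbons, one on each end of the C9-C8 bond.

The products are `C[C:9](C)=[CH:8]O` and `O=[CH:2][CH:7]=O`. Reading the labels across: C9-C2 breaks and C8-C7 breaks, which frees both formyl groups from the backbone. C2-C7 forms, joining the two aldehyde carbons into the dialdehyde. C9-C8 rises to a double bond, leaving an enol with both methyl groups on C9 and the hydroxyl group on C8. No hydrogen moves. At the saddle point the reacting atoms C2, C9, C8 and C7 form a ring of four atoms.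

All stationary points, meaning the saddle point and the minima on both sides, were optimised at B3LYP-D3(BJ)/def2-SVP in the gas phase; every other level named below is a single point on those structures.

Questions to keep open while reading on. How high is the climb for exchanging two carbon-carbon bonds through such a ring? What does the energy difference between the two ends of the path look like? And how does each number depend on the level that is named with it?

Convention before any energy: unless something else is named, an energy here is an electronic energy at B3LYP-D3(BJ)/def2-SVP in the gas phase, and a barrier is counted from the minimum at the reactant end of the path.

Starting with the geometry's own level, the calculation finds a 64.7 kcal/mol barrier in electronic energy above the minimum at the reactant end of the path at B3LYP-D3(BJ)/def2-SVP in the gas phase. For the two ends of the path it gives a reaction energy of 21.9 kcal/mol in electronic energy between the minima at the two ends of the path at B3LYP-D3(BJ)/def2-SVP in the gas phase.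

Next, the same level with the dispersion term left off. The single points yield a 65.2 kcal/mol barrier in electronic energy above the minimum at the reactant end of the path at B3LYP/def2-SVP//B3LYP-D3(BJ)/def2-SVP in the gas phase. Beside it stands a reaction energy of 21.5 kcal/mol in electronic energy between the minima at the two ends of the path at B3LYP/def2-SVP//B3LYP-D3(BJ)/def2-SVP in the gas phase. On the role of that term: at B3LYP-D3(BJ)/def2-SVP, in electronic energy, the D3(BJ) dispersion term moves the barrier, counted from the minimum at the reactant end of the path, by 0.5 kcal/mol, which counts as about the same.

Then the remaining level of the set. Here the result is a 68.8 kcal/mol barrier in electronic energy above the minimum at the reactant end of the path at ωB97M-V/def2-TZVP//B3LYP-D3(BJ)/def2-SVP in the gas phase. The companion value is a reaction energy of 25.8 kcal/mol in electronic energy between the minima at the two ends of the path at ωB97M-V/def2-TZVP//B3LYP-D3(BJ)/def2-SVP in the gas phase. As for the shift in the barrier, set against B3LYP-D3(BJ)/def2-SVP, ωB97M-V/def2-TZVP//B3LYP-D3(BJ)/def2-SVP raises the barrier, counted from the minimum at the reactant end of the path, by 4.1 kcal/mol, both in electronic energy in the gas phase.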